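What barrier and what transition state does the step `O=C(c1ccc([C:5]#[N+:3][S-:2])cc1)C(F)(F)F.Cl[C:4]#[CH:9]>>O=C(c1ccc(-[c:5]2[n:3][s:2][c:4](Cl)[cH:9]2)cc1)C(F)(F)F` have?

The forecaster saw the structures, the bonds that change, the level, the medium and the question; it saw no number of the calculation. The step drawn here, read from left to right, is a 1,3-dipolar cycloaddition of a nitrile sulfide to an alkyne. Partner A is `O=C(c1ccc([C:5]#[N+:3][S-:2])cc1)C(F)(F)F`, which bears S2, N3 and C5, and partner B is `[CH:9]#[C:4]Cl`, which bears C4 and C9. Partner A has a benzene ring with a trifluoroacetyl group para to C5. C5 is triply bonded to N3, N3 carries the positive formal charge and is bonded to S2, and S2 carries the negative formal charge. Partner B has a triple bond between C4, which bears chlorine, and C9, which bears hydrogen. Two bonds must form, C5-C9 and S2-C4. The product has a five-membered ring of one sulfur, one nitrogen and three carbon atoms.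

The forecaster reasoned that the trifluoroacetyl group would pull electron density out of the aryl ring. It reasoned that this would make the carbon end of the dipole a better acceptor and the sulfur end a somewhat weaker donor. The forecaster judged that the alkyne would be small and only modestly polarised. The forecaster thought that such a small partner would add no great cost on the way to the saddle point. The forecaster concluded that the barrier should be set by these points, and it judged that nothing in the alkyne would push it upward.

The forecaster pictured two partial bonds of unequal length at the saddle point. It expected C5-C9 to be the shorter one. The forecaster argued that S2-C4 should stay the longer one because a finished sulfur-carbon bond would itself be long. The forecaster reasoned that a large release of energy on forming the ring should put the saddle point early along the path. Both forming bonds should then stay distant from their final lengths.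

Now to the calculation, and to the height of the climb. Unless something else is named, an energy here is an electronic energy at ωB97M-V/def2-TZVP on geometries from B3LYP-D3(BJ)/def2-SVP in the gas phase, and a barrier is counted from the separated molecules. With the saddle point and the minima on both sides kept as optimised at B3LYP-D3(BJ)/def2-SVP, the barrier in electronic energy above the separated molecules in the gas phase comes to 8.5 kcal/mol at B3LYP-D3(BJ)/def2-SVP, 12.9 kcal/mol at M06-2X/6-311+G(d,p), 12.3 kcal/mol at M06-2X/6-31G(d), 9.8 kcal/mol at PBE0-D3(BJ)/def2-TZVP and 12.1 kcal/mol at ωB97M-V/def2-TZVP. The blind forecast of 16.0 kcal/mol for the barrier in electronic energy above the separated molecules at ωB97M-V/def2-TZVP//B3LYP-D3(BJ)/def2-SVP in the gas phase lies 3.9 kcal/mol over the calculated value. The step as a whole comes with a -92.6 kcal/mol reaction energy in electronic energy between the separate, relaxed molecules of the two sides at ωB97M-V/def2-TZVP//B3LYP-D3(BJ)/def2-SVP in the gas phase. And in a continuum of solvent? Going from the gas phase to the SMD (solvation model based on density) continuum model of acetonitrile at B3LYP-D3(BJ)/def2-SVP, in electronic energy, raises the barrier, counted from the separated molecules, by 1.5 kcal/mol.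

How far apart do the reacting atoms stand at the saddle point? The optimised structure has C5-C9 measuring 2.31 Å at the transition state. The forecast of 2.30 Å for C5-C9 is 0.01 Å shorter than the calculated value and counts as a hit. At the sulfur end the calculation has S2-C4 measuring 2.79 Å. The forecast of 2.48 Å for S2-C4 is 0.31 Å shorter than the calculated value. For comparison, the same two bonds appear with C5-C9 measuring 1.44 Å at the product end of the path and S2-C4 measuring 1.74 Å.

What does it cost the partners to reach that geometry? Taking the two in turn, the electronic distortion energy of partner B at B3LYP-D3(BJ)/def2-SVP in the gas phase, 8.8 kcal/mol, is smaller than that of partner A, 12.0 kcal/mol. Between them the calculation has an electronic interaction energy of -12.2 kcal/mol between the two distorted partners at the transition state at B3LYP-D3(BJ)/def2-SVP in the gas phase.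

Where does the charge go? The bond orders are of Wiberg's kind, in the IAO basis and the charges are IAO charges, at B3LYP-D3(BJ)/def2-SVP. Partner A has given up 0.06 e of charge at the transition state, and partner B has taken up 0.06 e of charge at the transition state. The calculation places -0.04 e on S2 at the reactant end of the path and 0.07 e on S2 at the transition state. It also places -0.23 e on C9 at the reactant end of the path and -0.27 e on C9 at the transition state.

How far have the bonds come? The two drawn triple bonds carry a C5-N3 bond order of 2.14 and a C9-C4 bond order of 2.58. For the new bonds, the bond order of C5-C9 at the transition state, 0.23, and that of S2-C4, 0.20, are about the same. C5-C9 stands at 18% of its change in bond order at the transition state, and S2-C4 stands at 17% of its change in bond order. The two forming bonds have made 18% of their change in bond order on average. At the transition state, C5-C9 and S2-C4 are about equally far along. On the shape of the path, the path has a single stage. As for the position of the saddle point along that path, the blind forecast that the transition state would be early holds: the transition state is early.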